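I start with what is drawn. The reactant is `O[c:3]1[cH:6]c[nH:8][n:5]1`, a ring of five atoms. C3 carries the hydroxy group. On one side of C3 sits the ring nitrogen N5, on the other the ring carbon C6. C6 carries H6. N5 is bonded to N8, and N8 carries a hydrogen of its own. The product is `O[C@@H:3]1[C+:6]=C[NH:8][N-:5]1`. There the former H6 sits on C3, beside the hydroxy group. N5 is drawn with a negative charge and C6 with a positive one.

I list the bonds. C3-H6 forms. C6-H6 breaks. C3 and C6 are neighbours, so H6 moves from one carbon to the next one. H6, C3 and C6 make a ring of three atoms at the transition state.

What would one expect from the structures alone? The forecaster reasoned that the shift destroys the delocalisation of the ring. It reasoned that the product holds a cationic carbon and an anionic nitrogen in the same small ring. The product should therefore lie high above the reactant. The forecaster pictured H6 passing through a bridging position over the two carbons, where it would be only partially bonded to each. It thought that the hydroxy group and the ring nitrogens could take up some charge, but that this would give too small a help. A very high barrier was expected. The forecaster argued that a product so high should pull the transition state toward itself. It expected the bond from C6 to H6 to give way ahead of the new bond to C3. It expected a single migration over one saddle point, with no intermediate.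

Now I walk the path. I fix the conventions before I look at anything: the level is B3LYP-D3(BJ)/def2-SVP in the gas phase and the energies are given in electronic energy, unless something else is named; a barrier is counted from the minimum at the reactant end of the path. Also, the bond orders are of Wiberg's kind, in the IAO basis and the charges are IAO charges.

I stop partway and look at where H6 stands between its two carbons. 28% into the stretch of the path in which the bonds change, the electronic energy at B3LYP-D3(BJ)/def2-SVP in the gas phase stands at 72.8 kcal/mol above the minimum at the reactant end of the path; C3-H6 is 1.54 Å long (bond order 0.14), C6-H6 is 1.19 Å long (0.75).

Next I ask how the two bonds to H6 compare in progress. C6-H6 reaches half of its change at 50% of the stretch of the path in which the bonds change. C3-H6 reaches half of its change at 54% of that stretch. On the sequence: the blind forecast that C6-H6 would change before C3-H6 along the path stays open: the calculation does not settle it.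

I go on to the top and look at H6 again. 103% into the stretch of the path in which the bonds change, the electronic energy at B3LYP-D3(BJ)/def2-SVP in the gas phase stands at 95.3 kcal/mol above the minimum at the reactant end of the path; C3-H6 is 1.15 Å long (bond order 0.74), C6-H6 is 1.79 Å long (0.11). This is the saddle point itself: the transition state comes at 103% of the stretch of the path in which the bonds change. On its position: the blind forecast that the transition state would be late holds: judged by how far the bond changes have come, the transition state is late.

How many stages does the path have? On that count, the forecast that the path would run in one stage holds: the path runs in one stage.

Last, the height. The calculation gives a 95.3 kcal/mol barrier in electronic energy above the minimum at the reactant end of the path at B3LYP-D3(BJ)/def2-SVP in the gas phase. With the second functional on the same geometry it gives a 93.0 kcal/mol barrier in electronic energy above the minimum at the reactant end of the path at ωB97M-V/def2-TZVP//B3LYP-D3(BJ)/def2-SVP in the gas phase. On the height: the blind forecast of 75.0 kcal/mol for the barrier in electronic energy above the minimum at the reactant end of the path at B3LYP-D3(BJ)/def2-SVP in the gas phase came out 20.3 kcal/mol too low.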